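Two fluorines sit on one reacting carbon, a hydrogen on the second and a carbon with no hydrogen on the third: `[F:8][C:9][F:2].CN(C)C(=O)C(C)(C)[C:5]#[CH:7]>>CN(C)C(=O)C(C)(C)[C:5]1=[CH:7][C@:9]1([F:8])[F:2]`. As drawn, from left to right, this step is an addition of a singlet carbene to an alkyne (a cyclopropene forms).

The carbene, `[F:8][C:9][F:2]`, is a single carbon, C9, that bears F8 and F2 and nothing else; as drawn it is neutral and has two bonds. The alkyne, `[CH:7]#[C:5]C(C)(C)C(=O)N(C)C`, is a terminal one. C7 is its end carbon and carries one hydrogen. C5 is the inner alkyne carbon, and its one substituent is a carbon bearing two methyl groups and the carbonyl carbon of a dimethylamide group. In the step, C9-C7 forms and C9-C5 forms, both running from the one carbon C9 to the two ends of the triple bond C7-C5. The product, `CN(C)C(=O)C(C)(C)[C:5]1=[CH:7][C:9]1([F:8])[F:2]`, has a new three-membered ring of C5, C7 and C9, with a double bond in the ring between C5 and C7. C9 now bears four single bonds, to two fluorines and two ring carbons.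

Geometries from B3LYP-D3(BJ)/def2-SVP; on them electronic energies in the gas phase, barriers from the separated molecules. At B3LYP-D3(BJ)/def2-SVP this step's barrier is 5.7 kcal/mol, at B3LYP-D3(BJ)/def2-TZVP 9.3 kcal/mol: a move by +3.6 kcal/mol. For that change the class's median is +2.9 kcal/mol over 82 steps computed alike; eight of ten lie between +2.0 kcal/mol and +3.5 kcal/mol; this step lies over the upper end of that span. For a next step computed alike expect the barrier at B3LYP-D3(BJ)/def2-TZVP within 0.9 kcal/mol of its barrier at B3LYP-D3(BJ)/def2-SVP plus the class's median: in the class itself that held for eight of ten or more of the steps. Taken as it is, this step's barrier at B3LYP-D3(BJ)/def2-SVP misses the one at B3LYP-D3(BJ)/def2-TZVP by 3.6 kcal/mol; with the median added the sum reads 8.6 kcal/mol and misses by 0.7 kcal/mol: within the allowance; that allowance is the span's longer side from the median: a step can lie beyond the end nearer the median and within the allowance. The 82 steps counted include this step.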